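`ClC(Cl)(Cl)[C:8]([O:9][C@H:7](c1ccccn1)[CH:3]=[CH2:1])=[NH:6]`

Which of the two bonds N6-C1 and O9-C7 has to be made and which broken in `ClC(Cl)(Cl)[C:8]([O:9][C@H:7](c1ccccn1)[CH:3]=[CH2:1])=[NH:6]>>ClC(Cl)(Cl)[C:8](=[O:9])[NH:6][CH2:1]/[CH:3]=[CH:7]\c1ccccn1`?

As drawn, from left to right, this step is a [3,3]-sigmatropic rearrangement of an allylic imidate to an amide (the Overman type).

N6-C1 is the new bond on the product side, joining the imine nitrogen to the terminal carbon of the vinyl group. O9-C7 is lost, and with it the link between that oxygen and the carbon bearing the pyridine ring.

What is the molecule on the left? C7 carries one hydrogen, O9, C3 and a pyridine ring, which is joined through the ring carbon next to the ring nitrogen. C7 is a stereocentre as drawn. C3 carries one hydrogen and is double-bonded to C1, the terminal methylene. O9 links C7 to C8. C8 bears a trichloromethyl group and a double bond to N6, and N6 carries one hydrogen.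

What is the molecule on the right? It is an amide of trichloroacetic acid. C8 holds the trichloromethyl group, O9 as the carbonyl oxygen, and N6. The nitrogen N6 carries one hydrogen and C1, and C1 is a methylene between N6 and C3. C7 stands at the end of the chain with one hydrogen and the pyridine ring, and it is no stereocentre in this molecule.

What happens to the bonds between these atoms? C8-O9 rises to a double bond, and N6-C8 drops to a single bond. C7-C3 rises to a double bond, drawn cis, with C1 and the pyridine ring on one side of it. C3-C1 drops to a single bond.

Both levels are run on one set of geometries, from B3LYP-D3(BJ)/def2-SVP; the energies are electronic, in the gas phase; a reaction energy is the difference between the reactant and the product, each at its lowest located minimum.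

This step's reaction energy reads -28.0 kcal/mol at B3LYP-D3(BJ)/def2-SVP and -20.0 kcal/mol at ωB97M-V/def2-TZVP: the reaction energy shifts by +8.0 kcal/mol.

Over 279 counted steps of this class, the same change of level shifts the reaction energy by +2.6 kcal/mol in the median, by +0.6 kcal/mol to +4.7 kcal/mol in eight of ten; this step, one of those counted, lies over that span.

Given a further step of the class, add 2.6 kcal/mol to the value at B3LYP-D3(BJ)/def2-SVP, and the result estimates its reaction energy at ωB97M-V/def2-TZVP, usually to within 2.1 kcal/mol, that span's farthest reach from its median; such a margin covers the move from one level to the other and says nothing of the error left at the second.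

On this step: -28.0 kcal/mol plus 2.6 kcal/mol gives -25.4 kcal/mol; at ωB97M-V/def2-TZVP the calculation gives -20.0 kcal/mol, a gap of 5.4 kcal/mol, outside the margin.

How often such an estimate holds was counted on some computed cases of the class; for further cases it may hold less often.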